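`COc1ccc([N:8]2[CH2:9][CH2:5][C:6]2=O)cc1`

The bonds to be made and broken all lie among the four labelled atoms N8, C9, C5 and C6 of the reaction `COc1ccc([N:8]2[CH2:9][CH2:5][C:6]2=O)cc1>>COc1ccc([N:8]=[C:6]=O)cc1.[CH2:9]=[CH2:5]`. The step drawn here, read from left to right, is a [2+2] cycloreversion of a beta-lactam to an alkene and an isocyanate. The reactant `COc1ccc([N:8]2[CH2:9][CH2:5][C:6]2=O)cc1` is a single molecule built on a four-membered ring. The ring runs N8, C9, C5, C6, and C6 closes it onto N8. C9 and C5 are methylene carbons, each bearing two hydrogens and no further substituent. C6 is the carbonyl carbon of the cyclic amide, and it bears an oxygen by a double bond outside the ring. N8 is the amide nitrogen and carries no hydrogen: its third bond goes to a benzene ring, which has a methoxy group at the position para to N8. The benzene ring and the methoxy group lie outside the four reacting atoms, and their bonds stay as drawn. The carbon-oxygen double bond on C6 also stays as drawn, and no hydrogen changes its atom. Two ring bonds break: C5-C6, between a methylene carbon and the carbonyl carbon, and C9-N8, between the other methylene carbon and the nitrogen. These two bonds stand opposite each other in the ring. The other two ring bonds, C5-C9 and N8-C6, stay, and each rises to a double bond. One molecule gives two, and the four-membered ring is absent from both. In `[CH2:9]=[CH2:5]` the new feature is the C5-C9 double bond, with two hydrogens on each carbon. In `COc1ccc([N:8]=[C:6]=O)cc1` the new feature is the N8-C6 double bond: C6 now bears two double bonds, one to N8 and one to oxygen, and N8 bears the aryl group and C6. B3LYP-D3(BJ)/def2-SVP, gas phase, for energies, geometries and harmonic frequencies alike; in this class one molecule passes through the saddle point, and both barriers count from the reactant at its lowest located minimum. Vibrations keep half a quantum each even at absolute zero: the zero-point energy; its change on the way to the saddle point goes into the barrier. 56.4 kcal/mol in electronic energy, 53.4 kcal/mol with zero-point energy: a correction of -3.0 kcal/mol. 43 reactions of the class are counted: their median correction is -3.3 kcal/mol, and four of five run from -3.5 kcal/mol to -2.5 kcal/mol. What to try on a further reaction of the class: take off 3.3 kcal/mol, allow a margin of 0.8 kcal/mol; at least four cases in five stayed inside that. What the median correction gives here, 53.1 kcal/mol, misses the computed 53.4 kcal/mol by 0.3 kcal/mol: inside the margin.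

How often such an estimate holds was counted on some computed cases of the class; for further cases it may hold less often.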